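`CC[C@@:2]1(c2ccc([N+](=O)[O-])cc2)[CH2:5][C:9](=O)[O:6]1>>CC[C:2](c1ccc([N+](=O)[O-])cc1)=[CH2:5].O=[C:9]=[O:6]`

`CC[C@@:2]1(C2CC2)[CH2:5][C:9](=O)[O:6]1>>CC[C:2](C1CC1)=[CH2:5].O=[C:9]=[O:6]`

Taken from left to right as drawn, the one reaction is a loss of carbon dioxide from a beta-lactone ([2+2] cycloreversion to an alkene) and so is the other.

The same four atoms carry the reaction in both members: C2, C5, C9 and O6, which close a four-membered ring on the left-hand side. In that one molecule, C9 carries a carbonyl oxygen, C5 is a methylene carbon, and C2 carries an ethyl group. The right-hand side holds two molecules, an alkene containing C2 and C5, and carbon dioxide containing C9, O6 and the carbonyl oxygen. Two bonds of the ring break: C5-C9 and C2-O6. C5-C2 rises to a double bond, that of the alkene, and O6-C9 rises to a double bond, one of the two in carbon dioxide. C2 is a stereocentre on the left-hand side and a doubly bonded carbon on the right-hand side.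

The one group that differs between the two members stands on C2, an atom whose bonds change. On the left-hand side it is a substituent of the four-membered ring, and on the right-hand side a substituent of the alkene. In the 4-nitrophenyl member it is a benzene ring joined to C2 through one ring carbon, with the nitro group on the ring carbon opposite that junction. In the cyclopropyl member it is a three-membered carbon ring joined to C2 through one of its carbons.

The same structures, optimised at B3LYP-D3(BJ)/def2-SVP, are used for both kinds of energy, and the harmonic frequencies come from that level; lower means more negative or less positive, and a lower member is named only where the two differ by more than 1.0 kcal/mol; both reaction energies are defined alike: the difference between the separate, relaxed molecules of the two sides, with the left-hand side subtracted; the level B3LYP-D3(BJ)/def2-SVP and the gas phase are common to the four reaction energies; free energy is meant at 298.15 K, with each molecule as an ideal gas at 1 atm; both reactions split one molecule into two; the entropy gained with the new free motion enters only the free energy, with a minus sign.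

For the reaction energy in electronic energy the calculation returns -8.2 kcal/mol for the 4-nitrophenyl member and -4.7 kcal/mol for the cyclopropyl member; the 4-nitrophenyl member's reaction energy is the lower of the two, by 3.5 kcal/mol.

In free energy the 4-nitrophenyl member shows a reaction energy of -21.6 kcal/mol, the cyclopropyl member one of -18.8 kcal/mol, so that the 4-nitrophenyl member lies 2.8 kcal/mol lower.

Run the cyclopropyl member's reaction forwards and the 4-nitrophenyl member's backwards, on paper: the energy of that exchange is the cyclopropyl member's reaction energy less the 4-nitrophenyl member's.

The shifts from electronic energy to free energy are -13.4 kcal/mol (the 4-nitrophenyl member) and -14.1 kcal/mol (the cyclopropyl member); the difference between the two changes by 0.7 kcal/mol, from +3.5 kcal/mol to +2.8 kcal/mol.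

The count for this class covers 196 pairs built from 106 reactions: a reaction energy shifts by 13.7 kcal/mol in the median, a difference by 0.4 kcal/mol (sizes only); eight in ten differences change by 0.7 kcal/mol at most; 140 pairs can be ranked in electronic energy, and in free energy the ranking is unchanged in 133, reversed in none and lost, as too close, in 7; this pair was itself counted.

If a further pair from the class is to be judged, no correction is applied: the difference in electronic energy is taken over in free energy, and eight times out of ten that misses by 0.7 kcal/mol or less; of the 140 ranked pairs the ranking survives in 133; for a single reaction energy the median shift is 13.7 kcal/mol, two times the difference's 0.4 kcal/mol or more; the counts compare one setting with the other and give no verdict on the harmonic treatment.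

For this pair the rule is off by 0.7 kcal/mol, a miss within the 0.7 kcal/mol that covers eight pairs in ten; in electronic energy as in free energy, the lower reaction energy belongs to the 4-nitrophenyl member.

How often such an estimate holds was counted on some computed cases of the class; for further cases it may hold less often.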